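A: Start with what the forecaster could see, and what not. It had the two drawn structures, `[H]/N=[C:9](N)/[N+:5](=[CH:1]/C)[CH-:3]C` going to `[H]/N=C(\N)C(C)/N=C\C`, the list of bonds that change, the method and the medium. It had no energy, no length and no bond order from the calculation.

B: And what do the drawings alone tell?

A: N5 carries a formal positive charge and three carbon neighbours: C1, C3 and C9. C3 carries the formal negative charge. In the product C9 sits on C3, and N5 is neutral and keeps its double bond to C1. So C3-C9 forms and C9-N5 breaks, and both formal charges are gone.

B: How did the forecaster get from there to a saddle point?

A: The forecaster reasoned that quenching the charge separation should give a large driving force. It pictured C9 bridging N5 and C3 on its way across. The forecaster thought that the nitrogen substituents on C9 would steady any positive character arising there. From these two points it expected an early transition state, with the forming bond still long and the breaking bond stretched only somewhat beyond a normal single bond.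

B: And the height?

A: The forecaster argued that C9 would still have to bend over toward C3 and part from a cationic nitrogen. A moderate barrier was what it expected.

B: Then geometry. Where does C9 stand at the saddle point?

A: The optimised saddle point has C3-C9 measuring 1.81 Å at the transition state, against C3-C9 measuring 1.53 Å at the product end of the path. The blind forecast of 2.05 Å for C3-C9 at the transition state was 0.24 Å too long.

B: The other bond of C9?

A: It begins as C9-N5 measuring 1.46 Å at the reactant end of the path, and the saddle point shows C9-N5 measuring 1.51 Å at the transition state. On this length, the forecast of 1.60 Å for C9-N5 was 0.09 Å too long, which counts as a hit.

B: Which motion carries the system over the top?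

A: The saddle point has a single imaginary frequency of 459i cm-1, and C3-C9 makes up 84% of the stretching of the two forming and breaking bonds in the imaginary mode.

B: Lengths are one gauge. How far have the bonds come electronically?

A: A word on terms: by bond order is meant the Wiberg bond order in the IAO basis, by charge the IAO charge, at B3LYP-D3(BJ)/def2-SVP. In the calculation, C3-C9 has made 50% of its change in bond order at the transition state, while C9-N5 has made 18% of its change in bond order.

B: And over both?

A: The two forming and breaking bonds have made 34% of their change in bond order on average. As to the place of the saddle point on the path, the blind forecast that the transition state would be early holds: the transition state is early.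

B: Do the charges move along?

A: C3 goes from -0.27 e on C3 at the reactant end of the path to -0.11 e on C3 at the transition state. N5 goes from 0.03 e on N5 at the reactant end of the path to -0.10 e on N5 at the transition state.

B: Now the energies. By what convention?

A: Here barriers are counted from the minimum at the reactant end of the path; unless something else is named they are given in electronic energy, in the gas phase, at M06-2X/def2-TZVP//B3LYP-D3(BJ)/def2-SVP. The two ends of the path are separated by a -44.2 kcal/mol reaction energy in electronic energy between the minima at the two ends of the path at M06-2X/def2-TZVP//B3LYP-D3(BJ)/def2-SVP in the gas phase.

B: How high is the climb?

A: The computed profile shows a barrier of 28.5 kcal/mol in electronic energy above the minimum at the reactant end of the path at M06-2X/def2-TZVP//B3LYP-D3(BJ)/def2-SVP in the gas phase. The blind forecast of 22.0 kcal/mol for the barrier in electronic energy above the minimum at the reactant end of the path at M06-2X/def2-TZVP//B3LYP-D3(BJ)/def2-SVP in the gas phase was 6.5 kcal/mol too low.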